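The forecaster thought first of an acetyl group handed from one carbon to another within a single molecule. The reactant is `C=[C:8]([N:3]=[C:7]=N)[C:5](C)=O` and the product is `[H]/N=[C:7](\[N:3]=[C:8]=C)[C:5](C)=O`. As drawn, the acetyl carbon C5 is bonded to C8 in the reactant and to C7 in the product. Between the two pictures C5-C7 forms and C5-C8 breaks. N3 is bonded to both C8 and C7 on either side of the reaction, so the four reacting atoms C5, C8, N3 and C7 make up a four-membered ring at the transition state.

The forecaster pictured C5 as partly bonded to both carbons at once inside that ring. The forecaster reasoned that C7 should be able to accept the incoming carbonyl carbon, and that the methylene group on C8 should let that carbon give up the acetyl group at small cost. Against this, the forecaster judged the acetyl group to be a poor migrating group, because its carbonyl carbon was thought to lack a filled orbital suited to bridging. The forecaster argued that the small ring would force bent geometries at C5 and at N3. Exchanging one carbon-carbon bond for another through such a ring was therefore expected to be costly, and the barrier was expected to be high. The forecaster assumed that making one bond and breaking the other should cost about the same. The forecaster concluded that the bridging carbon should stand almost equally distant from C7 and C8, with the forming bond expected to be slightly the shorter of the two. The forecaster inferred that the transition state should be central.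

The saddle point and the energies are the RGD1 data set's: electronic energies at B3LYP-D3/TZVP in the gas phase, each side as the set optimised it. The set assigned the saddle point to this reaction with a trained classifier and reports no path followed from it at a DFT level. Bond orders (Wiberg, IAO basis) and IAO charges are ours, at B3LYP-D3(BJ)/def2-SVP on the set's geometries.

The geometry of the four-membered ring comes before the energies. The calculation gives lengths of 1.89 Å for C5-C7 and 1.96 Å for C5-C8 at the transition state. The bond orders describe how strongly C5 is tied to each neighbour there: the calculation finds a C5-C7 bond order of 0.42 and a C5-C8 bond order of 0.41. On how far each has come: C5-C7 has made 43% of its change in bond order, and C5-C8 has made 58% of its change in bond order. On the pair as a whole: the two forming and breaking bonds have made 51% of their change in bond order on average. The two bonds to N3 complete the ring, and for them the calculation gives a C8-N3 bond order of 1.37 and an N3-C7 bond order of 1.38. For the changing bonds of the ring the calculation gives a synchronicity of 0.85 at the transition state. The charges on the three carbon atoms of the ring come out as 0.38 e on C5 at the transition state, 0.05 e on C8 and 0.22 e on C7.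

The energies follow. For the forward step the calculation gives a barrier of 92.9 kcal/mol above the reactant. The two sides are separated by a reaction energy that comes to 16.0 kcal/mol. For the back reaction the calculation gives a 76.9 kcal/mol reverse barrier above the product.

The verdicts can now be taken item by item. On the forming bond: the blind forecast of 1.95 Å for C5-C7 at the transition state came out 0.06 Å too long, which counts as a hit. On the breaking bond: the forecast of 2.05 Å for C5-C8 came out 0.09 Å too long, which counts as a hit. On the position of the saddle point: the blind forecast that the transition state would be central holds: this is a central transition state. On the energy: the blind forecast of 38.0 kcal/mol for the barrier came out 54.9 kcal/mol too low.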